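The bonds to be made and broken are read from the reaction as drawn, `C/[CH:9]=[CH:4]/[CH:3]=[CH:8]\[C:6](c1ccco1)=[C:2]=O>>C[C@H:9]1[CH:4]=[CH:3][CH:8]=[C:6](c2ccco2)[C:2]1=O`. The step drawn here, read from left to right, is a six-electron ring closure of a dienylketene to a cyclohexa-2,4-dienone. The one bond that forms is C2-C9, and no bond breaks outright. In the reactant an open chain runs from C9 through C4, C3, C8 and C6 to C2, with double bonds at C9-C4, C3-C8 and C2-C6, and C2 carries the ketene oxygen by a double bond. C9 bears a methyl group and one hydrogen; C4, C3 and C8 bear one hydrogen each; C6 bears a furyl group, joined through the furan carbon next to the ring oxygen. As drawn, C4 and C6 stand cis across the double bond C3-C8, and the methyl group and C3 stand trans across the double bond C4-C9. C4-C9, C8-C3 and C2-C6 each drop to a single bond, while C3-C4 and C6-C8 each rise to a double bond. The new C2-C9 bond closes a six-membered carbocycle, in which C2 is a ketone carbon and C9 is a stereocentre, drawn with one configuration, bearing the methyl group and one hydrogen. Counted from the reactant at its lowest located minimum: electronic energies, gas phase, geometries from B3LYP-D3(BJ)/def2-SVP throughout. The barrier of this step: 10.8 kcal/mol at M06-2X/def2-TZVP; 10.4 kcal/mol at ωB97M-V/def2-TZVP; the move, -0.4 kcal/mol. The 115 steps of its class computed alike show -0.7 kcal/mol in the median for that change, eight of ten between -1.1 kcal/mol and -0.4 kcal/mol: this step lies at the upper edge of that span. What carries over to a next step computed alike is the barrier at M06-2X/def2-TZVP plus the class's median, with an allowance of 0.4 kcal/mol, as an estimate of the barrier at ωB97M-V/def2-TZVP: of the steps counted, eight of ten or more bear that out. This step's own barriers, 10.8 kcal/mol at M06-2X/def2-TZVP and 10.4 kcal/mol at ωB97M-V/def2-TZVP, differ by 0.4 kcal/mol; the sum with the median, 10.1 kcal/mol, is 0.3 kcal/mol off, within the allowance. The 115 steps counted do not include this step.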